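Let us put the reactant on the board and read it slowly: `O[C:2]1=[CH:5]N[CH:9]=[N:1]C1`. It is a six-membered ring. C2 carries the hydroxyl group and is drawn with a double bond to C5, which bears one hydrogen. On the other side of C5 sits a ring nitrogen with its own hydrogen, and that nitrogen is bonded to C9. C9 also bears one hydrogen and is drawn with a double bond to N1. A methylene group links N1 back to C2, and that completes the ring.

Now the product, `O[C:2]12C[N:1]1[CH:9]1N[CH:5]12`. Two bonds are new. C9-C5 forms across the ring nitrogen that lies between these two carbons, so a three-membered ring of C5, that nitrogen and C9 appears. C2-N1 forms across the methylene group, so a second three-membered ring of C2, the methylene carbon and N1 appears. C2-C5 drops to a single bond, and C9-N1 drops to a single bond as well. The four reacting atoms, C2, C5, C9 and N1, end up as a four-membered ring in the middle of the product, and they form a ring of four atoms at the transition state too.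

What do we want to know? How high is the climb? Where along the bond changes does the top lie? And how do the two new bonds stand, each against the other, as we walk along?

Two conventions go in the corner of the board. On the energies, what follows is electronic energy at B3LYP-D3(BJ)/def2-SVP in the gas phase wherever nothing else is named, with each barrier counted from the minimum at the reactant end of the path. On the bonds, the bond orders are of Wiberg's kind, in the IAO basis.

We start the walk from the reactant end and look at the two gaps that have to close, the one between the carbons and the one between carbon and nitrogen: the calculation finds that at 25% of the stretch of the path in which the bonds change the electronic energy at B3LYP-D3(BJ)/def2-SVP in the gas phase is 86.2 kcal/mol above the minimum at the reactant end of the path, with C9-C5 at 1.86 Å (bond order 0.35), C2-N1 at 2.13 Å (0.17).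

Next we ask for the top itself. The calculation tells us that the transition state comes at 38% of the stretch of the path in which the bonds change. For the state of the two new bonds there, it finds that C9-C5 is further along than C2-N1 at the transition state. As for the shape of the walk as a whole, the path runs in one stage.

Now we go past the top and look at the same two distances again, with an eye on what the carbon-nitrogen gap still has to cover: the calculation shows that at 75% of the stretch of the path in which the bonds change the electronic energy at B3LYP-D3(BJ)/def2-SVP in the gas phase is 79.0 kcal/mol above the minimum at the reactant end of the path, with C9-C5 at 1.49 Å (bond order 0.91), C2-N1 at 1.87 Å (0.64).

That leaves the height. For the path we have just walked, the calculation gives a barrier of 89.8 kcal/mol in electronic energy above the minimum at the reactant end of the path at B3LYP-D3(BJ)/def2-SVP in the gas phase. On the same geometries, it gives a barrier of 85.3 kcal/mol in electronic energy above the minimum at the reactant end of the path at ωB97M-V/def2-TZVP//B3LYP-D3(BJ)/def2-SVP in the gas phase.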